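Start at the reactant end of the path, where no bond has started to change; the step as drawn is `N#Cc1cccc([C:9]([CH:7]=[CH2:1])=[N+:2]=[N-:6])c1>>N#Cc1cccc([C:9]2=[CH:7][CH2:1][N:6]=[N:2]2)c1`. As drawn, from left to right, this step is a 1,5-electrocyclisation of a vinyldiazo compound to a 3H-pyrazole.

Note to self: read the left side atom by atom. C9 is the diazo carbon, and it carries three things: the diazo unit through N2, the vinyl group through C7, and an aryl ring. The diazo unit runs C9, N2, N6, with the formal positive charge on N2 and the formal negative charge on the terminal atom N6. The vinyl group runs C9, C7, C1. C7 bears one hydrogen, and C1 is a methylene end with two hydrogens, joined to C7 by a double bond on the left side. Put these pieces in a line and the open chain reads C1, C7, C9, N2, N6, with C1 and N6 as its two ends and C9 as its middle atom.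

What stands on that chain? The aryl ring stands on C9, and it is a benzene ring with a cyano group meta to C9. It has no other substituent. The other four chain atoms bear no group at all: hydrogens on C1 and C7, nothing on N2 and N6.

Now the right side. The two ends of the chain are joined: C1-N6 forms, the one new bond of the step, and no bond breaks as drawn. The product holds a new ring of five atoms, next to the aryl ring. Going round the new ring gives C9, C7, C1, N6, N2, and back to C9. C1-C7 drops to a single bond, and so does C9-N2. C7-C9 rises to a double bond. N2-N6 is drawn as a double bond on both sides. The formal charges of the left side are gone: N2 and N6 are both neutral as drawn.

No hydrogen moves: C1 keeps two and C7 keeps one, and C1 is now a ring methylene between C7 and N6. C9 keeps the aryl ring and stands between C7 and N2. The bonds on the list of changes all lie in the chain; none touches the aryl ring or the cyano group.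

At B3LYP-D3(BJ)/def2-SVP in the gas phase: electronic energies, counted from the minimum at the reactant end of the path; a bond's progress is the share made of its change in Wiberg bond order between the path's two ends. The barrier comes to 23.8 kcal/mol, the reaction energy to -8.6 kcal/mol. The saddle point has C1-N6 at 2.19 Å (bond order 0.44). At the saddle point the forming bond has come 39% of its way; its class, 58 steps computed alike, has a median of 41%, with eight of ten from 38% to 43%: this step lies at the lower edge of that span. Up to a reaction energy of -2.4 kcal/mol, their median, these steps make up the half with the lower reaction energies, with saddle points at a median of 40%; the other half at 42%: in this class the bonds have come less far at the saddle points of the steps with the lower reaction energies; this step is of the half with the lower reaction energies. From class to class: of the 87 classes computed alike, the third whose median reaction energies are the most downhill (-107.9 kcal/mol to -31.5 kcal/mol) has its classes' saddle points at a median of 27%, the middle third 39%, the third at the uphill end (-9.5 kcal/mol to +39.7 kcal/mol) 51%; this step's class, at -2.4 kcal/mol, is of the last third; for related steps textbooks know this direction, the more downhill the earlier the saddle point, as the Hammond postulate. At the more reliable ωB97M-V/def2-TZVP the median reaction energy for this step's class would be about -9 kcal/mol in place of -2.4 kcal/mol.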